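`COC(=O)[N-:7]/[N+:1](C)=[N:2]/C.FC(F)[C:5]#[CH:9]`

Start with what sits on the reacting atoms. In the chain of three nitrogens, N7 carries a methoxycarbonyl group, while N1 in the middle and N2 at the far end each carry a methyl group. On the alkyne, C5 carries a difluoromethyl group and C9 carries a hydrogen. Here is the step as drawn: `COC(=O)[N-:7]/[N+:1](C)=[N:2]/C.FC(F)[C:5]#[CH:9]>>COC(=O)[N:7]1[N:1](C)[N:2](C)[C:5](C(F)F)=[CH:9]1`

As drawn, from left to right, this step is a 1,3-dipolar cycloaddition of an azimine to an alkyne.

N1 stands between the other two nitrogens, so the ends of the chain, N7 and N2, are the atoms that reach the alkyne. Two new bonds form: N2-C5 joins the methyl-bearing end to the carbon with the difluoromethyl group, and N7-C9 joins the ester-bearing end to the carbon with the hydrogen. As drawn, N2-N1 drops to a single bond and C5-C9 drops to a double bond. The product is a five-membered ring holding all three nitrogens and both alkyne carbons.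

At the saddle point the reacting atoms form a ring of five atoms. That saddle point and the minima on both sides were optimised at B3LYP-D3(BJ)/def2-SVP, and every other level here is a single point on those structures. How high is the barrier at that level? What happens to the figure if the count starts from the complex of the two partners? And what do the other levels give for the same structures?

Unless something else is named, an energy here is an electronic energy at B3LYP-D3(BJ)/def2-SVP in the gas phase, and a barrier is counted from the separated molecules. For the step above, the calculation finds a barrier in electronic energy above the separated molecules at B3LYP-D3(BJ)/def2-SVP in the gas phase that comes to 1.3 kcal/mol. The two partners also form a complex, which offers a second starting point, with a barrier in electronic energy above the complex of the two partners at B3LYP-D3(BJ)/def2-SVP in the gas phase that comes to 12.7 kcal/mol. Counted from the complex of the two partners the barrier in electronic energy at B3LYP-D3(BJ)/def2-SVP in the gas phase is 11.4 kcal/mol higher than counted from the separated molecules. Keep basis-set superposition in mind: with a double-zeta basis, partners that sit close use each other's basis functions, so the complex and the saddle point both come out a few kcal/mol too low relative to the separated molecules.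

Now for the single points on the same structures. The first of them brings a barrier in electronic energy above the separated molecules at M06-2X/6-311+G(d,p)//B3LYP-D3(BJ)/def2-SVP in the gas phase that comes to 5.0 kcal/mol. The second brings a barrier in electronic energy above the separated molecules at PBE0-D3(BJ)/def2-SVP//B3LYP-D3(BJ)/def2-SVP in the gas phase that comes to 0.3 kcal/mol. With the complex as the start again, that second single point has a barrier in electronic energy above the complex of the two partners at PBE0-D3(BJ)/def2-SVP//B3LYP-D3(BJ)/def2-SVP in the gas phase that comes to 10.7 kcal/mol.

What about the product side, the finished ring `COC(=O)N1C=C(C(F)F)N(C)N1C` against the two starting molecules? At the geometry's own level the step has a reaction energy in electronic energy between the separate, relaxed molecules of the two sides at B3LYP-D3(BJ)/def2-SVP in the gas phase that comes to -69.9 kcal/mol. The first single point has a reaction energy in electronic energy between the separate, relaxed molecules of the two sides at M06-2X/6-311+G(d,p)//B3LYP-D3(BJ)/def2-SVP in the gas phase that comes to -68.0 kcal/mol. The second has a reaction energy in electronic energy between the separate, relaxed molecules of the two sides at PBE0-D3(BJ)/def2-SVP//B3LYP-D3(BJ)/def2-SVP in the gas phase that comes to -78.3 kcal/mol.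

Back to the barrier, set against the geometry's own level: how large is the shift at each single point? Going from B3LYP-D3(BJ)/def2-SVP to M06-2X/6-311+G(d,p)//B3LYP-D3(BJ)/def2-SVP, in electronic energy in the gas phase, raises the barrier, counted from the separated molecules, by 3.7 kcal/mol. For the second single point, going from B3LYP-D3(BJ)/def2-SVP to PBE0-D3(BJ)/def2-SVP//B3LYP-D3(BJ)/def2-SVP, in electronic energy in the gas phase, lowers the barrier, counted from the separated molecules, by 1.1 kcal/mol.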